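Start with the groups in `C/[N:7]=[C:8](O)/[N:3]=[CH:2]/N>>C[N:7]1[C:8](O)=[N:3][C@H:2]1N`: a methyl group sits on N7, a hydroxyl group on C8, and C2 carries an amino group and one hydrogen. What is called its class here: steps of two public data sets, computed anew, whose bonds form, break and change in order between the same elements and in the same pattern as this one's.

What is the reactant, then? It is an open chain whose backbone runs N7, C8, N3, C2, with a double bond between N7 and C8, a single bond between C8 and N3, and a double bond between N3 and C2. You are looking at two carbon-nitrogen double bonds joined through C8-N3. What sits on N3? Nothing beyond its two neighbours in the chain, C8 and C2. Neither side of the reaction carries a formal charge.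

How many molecules take part? One: the chain turns into an isomer of itself, with the same atoms on both sides. The hydroxyl hydrogen stays on its oxygen, and the methyl and amino groups stay where they are.

Which atoms get joined? N7 and C2 stand three bonds apart along the chain, and the C2-N7 bond forms between them. C2-N3 drops to a single bond. C8-N3 rises to a double bond. C8-N7 drops to a single bond. Does any bond break outright? None does: one bond forms and three change their order. At the saddle point the reacting atoms form a ring of four atoms.

What is new in the product? It holds a ring of four atoms, closed by C2-N7, and its one double bond lies between C8 and N3. C2 now bears hydrogen, the amino group, N3 and N7, and it is drawn as a stereocentre, while N7 bears the methyl group, C8 and C2.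

Barriers from the minimum at the reactant end of the path, in electronic energy, in the gas phase, on geometries optimised at B3LYP-D3(BJ)/def2-SVP. -1.2 kcal/mol: by so much this step's barrier moves from M06-2X/def2-TZVP, 31.0 kcal/mol, to ωB97M-V/def2-TZVP, 29.8 kcal/mol. For that change the class's median is -1.9 kcal/mol over 33 steps computed alike; eight of ten lie between -2.3 kcal/mol and -1.4 kcal/mol; this step lies over the upper end of that span. For a next step of this class computed alike: add the class's median to the barrier at M06-2X/def2-TZVP and allow for 0.5 kcal/mol: in eight of ten or more of these steps the sum lay that near the barrier at ωB97M-V/def2-TZVP. For this step the sum did not come within the allowance: 29.1 kcal/mol, 0.7 kcal/mol from its barrier at ωB97M-V/def2-TZVP; with nothing added the two barriers lie 1.2 kcal/mol apart; this step is itself among the 33 steps counted.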